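Start with the bonds in `c1csc([C:6]#[N+:8][O-:7])c1.CO/[CH:9]=[CH:3]/C=O>>CO[C@@H:9]1[O:7][N:8]=[C:6](c2cccs2)[C@H:3]1C=O`: C6-C3 and O7-C9 have to be made. Nothing has to be broken outright on the drawing, but C3-C9 drops to a single bond, and C6-N8, drawn triple on the left, ends up double on the right. The step drawn here, read from left to right, is a 1,3-dipolar cycloaddition of a nitrile oxide to an alkene. Partner A is `[O-:7][N+:8]#[C:6]c1cccs1`, which bears C6, O7 and N8, and partner B is `CO/[CH:9]=[CH:3]/C=O`, which bears C3 and C9. On partner A, C6 carries a thiophene ring. On partner B, C3 carries the aldehyde group and C9 carries the methoxy group. The product has a ring of five atoms.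

As a synthetic chemist, I have a short list of questions for this drawing. Are both new bonds made in a single pass, or does an intermediate sit on the way? What do those bonds look like at the saddle point? Which partner hands electrons to which? What does the whole thing cost, and where does it end?

On the route itself, the path runs in one stage. The optimised saddle point has C6-C3 at 2.19 Å and O7-C9 at 2.25 Å at the transition state. At the other end of the path sit a C6-C3 distance of 1.52 Å at the product end of the path and an O7-C9 distance of 1.44 Å.

How far has each new bond come? For this question, the charges are IAO charges and the bond orders are of Wiberg's kind, in the IAO basis, at B3LYP-D3(BJ)/def2-SVP. C6-C3 has covered 31% of the way to its product bond order at the transition state, and O7-C9 has covered 24% of the way to its product bond order. The computed structure carries a synchronicity of 0.88 at the transition state. The drawn multiple bonds stand at a C6-N8 bond order of 2.04 at the transition state and a C3-C9 bond order of 1.42. The saddle point is early.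

Now for the electrons. Partner B has given up 0.07 e of charge at the transition state, and partner A has taken up 0.07 e of charge at the transition state. On the orbital side, the gap from the HOMO of partner A to the LUMO of partner B at B3LYP-D3(BJ)/def2-SVP, 5.0 eV, and the gap from the HOMO of partner B to the LUMO of partner A at B3LYP-D3(BJ)/def2-SVP, 5.0 eV, are about the same.

Next come the energies, and unless something else is named, an energy here is a free energy (harmonic, 1 M) at ωB97X-D/def2-SVP on geometries from B3LYP-D3(BJ)/def2-SVP in the gas phase and a barrier is counted from the separated molecules. What does it take to bend each partner into shape? The electronic distortion energy of partner B at B3LYP-D3(BJ)/def2-SVP in the gas phase, 7.9 kcal/mol, is smaller than that of partner A, 22.0 kcal/mol. Once bent, the pair meets with an electronic interaction energy of -23.5 kcal/mol between the two distorted partners at the transition state at B3LYP-D3(BJ)/def2-SVP in the gas phase.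

How high is the climb? The calculation gives a barrier of 21.7 kcal/mol at ωB97X-D/def2-SVP//B3LYP-D3(BJ)/def2-SVP in the gas phase, in free energy (harmonic, 1 M), above the separated molecules. What happens when a polar solvent goes in? At B3LYP-D3(BJ)/def2-SVP, in electronic energy, the SMD (solvation model based on density) continuum model of acetonitrile in place of the gas phase raises the barrier, counted from the separated molecules, by 3.0 kcal/mol.

Where does the step end? It closes with a reaction energy of -30.5 kcal/mol at ωB97X-D/def2-SVP//B3LYP-D3(BJ)/def2-SVP in the gas phase, in free energy (harmonic, 1 M), between the separate, relaxed molecules of the two sides.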